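On seeing `[CH2:8]=[CH:3][C@@H:2]([O:5][C:9]#[N:1])c1cccnc1` and `[O:5]=[C:9]=[N:1][CH2:8]/[CH:3]=[CH:2]/c1cccnc1` side by side, the forecaster thought of a sigmatropic shift in which an allyl cyanate passes into an allyl isocyanate through a cyclic array of reacting atoms. The drawn structures say what has to happen. The oxygen O5 sits on C2, the carbon that also carries the pyridyl ring and the vinyl group. In the product O5 has left C2, and the nitrogen N1 is attached to C8, the former methylene end of the vinyl group. O5-C2 breaks and N1-C8 forms. The double bond moves along: C2-C3 rises to a double bond and C3-C8 drops to a single bond. The cyanate group turns round as well, with C9-O5 rising to a double bond and N1-C9 dropping from a triple to a double bond.

The forecaster reasoned that the isocyanate product should be much the more stable side. From that it inferred that the transition state should come early on the way. The forecaster pictured the nitrogen still at a long distance from its carbon, and it expected the carbon-oxygen bond to be stretched only a little. The forecaster argued that the pyridyl ring on C2 should help the cleavage, since the carbon giving up oxygen could spread its developing cationic or radical character into the ring. In the forecaster's view a shift of this heteroatom kind should cost less than an all-carbon one, because the nitrogen lone pair and the triple bond would polarise the cyclic array of electrons. The forecaster thought that the missing solvent would push the barrier up somewhat. It reasoned that the uneven progress of the two bonds would keep the value moderate.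

Now to the optimised saddle point, where the reacting atoms form a ring of six atoms. It is a proper one, with a single imaginary frequency of 207i cm-1, and the path runs in one stage. The question to ask of the geometry is where the nitrogen stands. The structure has N1-C8 measuring 2.66 Å at the transition state, against N1-C8 measuring 1.44 Å at the product end of the path. On this distance, the blind forecast of 2.30 Å for N1-C8 at the transition state is 0.36 Å shorter than the calculated value. The other bond to look at is the one being given up. The path starts with O5-C2 measuring 1.48 Å at the reactant end of the path, and the saddle point shows O5-C2 measuring 1.99 Å at the transition state. The forecast of 1.90 Å for O5-C2 is 0.09 Å shorter than the calculated value and counts as a hit.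

Lengths tell only part of how far a bond has come, and bond orders tell the rest. For what follows, the charges are IAO charges and the bond orders are of Wiberg's kind, in the IAO basis, at B3LYP-D3(BJ)/def2-SVP. In these terms O5-C2 has covered 56% of the way to its product bond order at the transition state, while N1-C8 has covered 11% of the way to its product bond order. The cyanate unit and the allyl part have moved along too: the calculation finds a bond order of 1.46 for C9-O5 and a bond order of 2.46 for N1-C9, then a bond order of 1.26 for C2-C3 and a bond order of 1.70 for C3-C8. As for the sequence, along the path O5-C2 changes before N1-C8. Over both bonds, on average the two forming and breaking bonds stand at 34% of their change in bond order at the transition state. Regarding the place of the saddle point on the way, the blind forecast that the transition state would be early holds: the transition state is early.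

What remains is the price of the climb and what the reaction pays back. A word on conventions: the level is ωB97M-V/def2-TZVP//B3LYP-D3(BJ)/def2-SVP in the gas phase and the energies are given in electronic energy, unless something else is named; a barrier is counted from the reactant at its lowest located minimum. Across the whole step the computed balance is a reaction energy in electronic energy between the separate, relaxed molecules of the two sides at ωB97M-V/def2-TZVP//B3LYP-D3(BJ)/def2-SVP in the gas phase that comes to -29.0 kcal/mol. For getting over the saddle point the result is a 14.8 kcal/mol barrier in electronic energy above the reactant at its lowest located minimum at ωB97M-V/def2-TZVP//B3LYP-D3(BJ)/def2-SVP in the gas phase. For that height, the blind forecast of 22.0 kcal/mol for the barrier in electronic energy above the reactant at its lowest located minimum at ωB97M-V/def2-TZVP//B3LYP-D3(BJ)/def2-SVP in the gas phase lies 7.2 kcal/mol over the calculated value.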